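`[H]/[N:4]=[C:2](/C(=C)C)[CH2:5][C:7](=O)[NH2:3]`

A: Start with the ring of atoms in which the bonds change: N4, C2, C5, C7, N3 and H3. At the saddle point these six reacting atoms close a ring.

B: Show me the reactant, then.

A: It is `[H]/[N:4]=[C:2](/C(=C)C)[CH2:5][C:7](=O)[NH2:3]`. C2 carries the imine nitrogen N4 and an isopropenyl group. The methylene C5 links C2 to the amide carbon C7, and C7 holds the amide nitrogen N3 with its hydrogen H3.

B: And what leaves?

A: Read the bonds around the ring. N3-H3 breaks and N4-H3 forms. C5-C7 breaks. C7-N3 rises to a double bond, C5-C2 rises to a double bond, and C2-N4 drops to a single bond. The products are `C=C(C)C(=C)N` and `N=C=O`.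

B: Two bonds break and one forms, with three changes of order around them. Where was the geometry found?

A: The saddle point and the minima on both sides were optimised at B3LYP-D3(BJ)/def2-SVP. Every other level is a single point on those structures.

B: Then the open questions are these. How high is the barrier? And how does the number differ when another level is put on the same structures?

A: The convention comes before any energy: what follows is electronic energy at B3LYP-D3(BJ)/def2-SVP in the gas phase wherever nothing else is named, with each barrier counted from the minimum at the reactant end of the path.

B: Give me the shifts, one level after another. What happens on going to the level of the same name that lacks the dispersion term?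

A: For that one, set against B3LYP-D3(BJ)/def2-SVP, B3LYP/def2-SVP//B3LYP-D3(BJ)/def2-SVP moves the barrier, counted from the minimum at the reactant end of the path, by 0.6 kcal/mol, which counts as about the same, both in electronic energy in the gas phase.

B: Next the two levels with the triple-zeta basis set.

A: For one of them, set against B3LYP-D3(BJ)/def2-SVP, M06-2X/def2-TZVP//B3LYP-D3(BJ)/def2-SVP raises the barrier, counted from the minimum at the reactant end of the path, by 4.7 kcal/mol, both in electronic energy in the gas phase.

B: And the other?

A: There, set against B3LYP-D3(BJ)/def2-SVP, ωB97M-V/def2-TZVP//B3LYP-D3(BJ)/def2-SVP raises the barrier, counted from the minimum at the reactant end of the path, by 5.7 kcal/mol, both in electronic energy in the gas phase.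

B: Now the barriers themselves, in that order of levels.

A: For this cleavage, the barrier in electronic energy above the minimum at the reactant end of the path in the gas phase, always with the saddle point and the minima on both sides as optimised at B3LYP-D3(BJ)/def2-SVP, comes to 41.6 kcal/mol at B3LYP-D3(BJ)/def2-SVP, 42.2 kcal/mol at B3LYP/def2-SVP, 46.2 kcal/mol at M06-2X/def2-TZVP and 47.3 kcal/mol at ωB97M-V/def2-TZVP.

B: What of the energy between the two ends of the path, where the fragments have come apart?

A: The calculation finds a reaction energy in electronic energy between the minima at the two ends of the path at B3LYP-D3(BJ)/def2-SVP in the gas phase that comes to 13.0 kcal/mol.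

B: Same sequence of levels, please.

A: Next stands a reaction energy in electronic energy between the minima at the two ends of the path at B3LYP/def2-SVP//B3LYP-D3(BJ)/def2-SVP in the gas phase that comes to 11.8 kcal/mol.

B: Go on.

A: The third entry is a reaction energy in electronic energy between the minima at the two ends of the path at M06-2X/def2-TZVP//B3LYP-D3(BJ)/def2-SVP in the gas phase that comes to 12.3 kcal/mol.

B: And the remaining level?

A: It yields a reaction energy in electronic energy between the minima at the two ends of the path at ωB97M-V/def2-TZVP//B3LYP-D3(BJ)/def2-SVP in the gas phase that comes to 13.8 kcal/mol.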